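Given the step `C/[C:2](O)=[C:5](O)\[C:7](N)=[C:3](/C)O>>C[C:2]1(O)[C:5](O)=[C:7](N)[C:3]1(C)O`, what is its barrier, and what margin does it offer for a further step of its class?

At the saddle point the bonds change in a ring of four atoms: C2, C5, C7 and C3. A carbon-carbon bond forms, a carbon-carbon single bond becomes a double bond and two carbon-carbon double bonds become single bonds: this pattern the step shares with the other members of its class, steps that start from one molecule, all from a public data set, all recomputed at one level. The sorting looks at the changing bonds and at which of them share an atom, at nothing beyond in the molecule; the members hold up to 10 non-hydrogen atoms.

The reactant is an open chain of four carbons drawn as a diene: a double bond joins C2 and C5, a single bond joins C5 and C7, and a double bond joins C7 and C3. Each chain end carries the same pair of groups, as C2 and C3 both bear a methyl group and a hydroxyl group. The two inner carbons differ: C5 bears a hydroxyl group and C7 an amino group. None of the four carbons carries a hydrogen. The drawing fixes the geometry of both double bonds: at each chain end the methyl group stands cis to the C5-C7 bond and the hydroxyl group stands trans to it.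

The chain ends are the pair that bond, and C2-C3 forms. C5-C2 drops to a single bond, C7-C3 drops to a single bond, and C5-C7 rises to a double bond. The product is a cyclobutene, with a new ring of four carbons: C2 and C3 are now saturated ring carbons that each hold a methyl group and a hydroxyl group, and the new double bond links C5, with its hydroxyl group, to C7, with its amino group.

Both barriers count from the minimum at the reactant end of the path, at B3LYP-D3(BJ)/def2-SVP in the gas phase, with geometries and harmonic frequencies of that level; in this class one molecule passes through the saddle point. The zero-point energy is the vibrational energy left at absolute zero; the saddle point's share less the starting point's is added to the electronic barrier. With zero-point energy the barrier of this step reads 34.4 kcal/mol, in electronic energy 35.6 kcal/mol: they differ by the correction, -1.2 kcal/mol. -1.3 kcal/mol is the median correction over 344 of the class's steps, and -1.8 kcal/mol to -0.8 kcal/mol holds four in five of them; the step told here lies inside that range. To estimate a further step of this class, take 1.3 kcal/mol off its electronic barrier and expect to be within 0.5 kcal/mol, as for at least four in five counted steps. For this step the median correction gives 34.3 kcal/mol, the computed barrier 34.4 kcal/mol: a gap of 0.1 kcal/mol, inside the margin.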